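`C/[C:3](CC#N)=[S+:4]\[O-:1].N#C[C:7]#[C:2]C#N>>C[C@:3]1(CC#N)[S:4][O:1][C:2](C#N)=[C:7]1C#N`

`C/[C:3](c1c(F)c(F)c(F)c(F)c1F)=[S+:4]\[O-:1].N#C[C:7]#[C:2]C#N>>C[C@@:3]1(c2c(F)c(F)c(F)c(F)c2F)[S:4][O:1][C:2](C#N)=[C:7]1C#N`

The two reactions shown share their class: either one, taken from left to right as drawn, is a 1,3-dipolar cycloaddition of a sulfine (a thiocarbonyl oxide) to an alkyne.

Both reactions use the same partner on the left-hand side, an alkyne whose triple bond C7-C2 carries a cyano group on each carbon. Both sulfines share one core: C3 carries a methyl group and is double-bonded to S4, and O1 sits on S4. As drawn, S4 has a formal plus charge and O1 a formal minus charge.

In both reactions the right-hand side is one molecule built on a ring of five atoms: C3, S4, O1, C2 and C7. Two bonds are new there, C3-C7 and O1-C2. The double bond C3-S4 drops to a single bond. The triple bond C7-C2 appears on the right-hand side as a double bond. The formal charges on S4 and O1 are gone.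

The one group that is changed stands on C3. In the cyanomethyl member it is a cyano group held on C3 through a methylene carbon. In the pentafluorophenyl member it is a benzene ring with five fluorine atoms, bonded to C3 through its sixth ring carbon. On the left-hand side, the group therefore sits directly on an atom whose bonds change. On the right-hand side it is on that same atom, now a ring atom bonded to S4 and C7, and the group lies outside the ring.

The same structures, those optimised in the gas phase, are used in both media; only the medium changes; the reaction energies stay electronic and at B3LYP-D3(BJ)/def2-SVP; lower means more negative or less positive, and a lower member is named only where the two differ by more than 1.0 kcal/mol; a reaction energy is, for both members, the difference between the separate, relaxed molecules of the two sides, left-hand side subtracted from right-hand side.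

For the reaction energy in the gas phase the calculation returns -57.2 kcal/mol for the cyanomethyl member and -53.0 kcal/mol for the pentafluorophenyl member; the difference comes to 4.2 kcal/mol, and the lower value belongs to the cyanomethyl member.

In a conductor-like polarizable continuum model of toluene the reaction energy of the cyanomethyl member is -56.5 kcal/mol and that of the pentafluorophenyl member -52.6 kcal/mol, so that the cyanomethyl member lies 3.9 kcal/mol lower.

The difference, the pentafluorophenyl member's reaction energy less the cyanomethyl member's, is what a formal exchange would cost or give: the pentafluorophenyl member's reaction forwards together with the cyanomethyl member's backwards.

Putting the conductor-like model of toluene in place of the gas phase shifts the cyanomethyl member's reaction energy by +0.7 kcal/mol and the pentafluorophenyl member's by +0.4 kcal/mol; the difference between the two changes by 0.3 kcal/mol, from +4.2 kcal/mol to +3.9 kcal/mol.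

For this class the count runs over 566 pairs, which draw on 461 reactions: by size, reaction energies shift by 2.5 kcal/mol in the median and differences change by 0.3 kcal/mol; eight in ten differences change by no more than 0.5 kcal/mol; ranking is possible in the gas phase for 435 pairs: in the conductor-like model of toluene the ranking comes out the same in 422, opposite in none, too close to call in 13; this pair was itself counted.

Given a further pair from this class, the difference in the conductor-like model of toluene can be put equal to the one in the gas phase, a rule that is off by 0.5 kcal/mol or less eight times out of ten; in 422 of the 435 ranked pairs the lower member stays the same; the 0.3 kcal/mol of a difference compares with 2.5 kcal/mol for a reaction energy on its own: at least double; whether the continuum model is right in itself, these counts do not say.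

The rule, applied to this pair, misses by 0.3 kcal/mol, within the 0.5 kcal/mol allowed; and the cyanomethyl member keeps the lower reaction energy from the gas phase to the conductor-like model of toluene.

How often such an estimate holds was counted on some computed cases of the class; for further cases it may hold less often.

Oxidised sulfur needs a larger basis than def2-SVP. With the geometries unchanged, a better level, ωB97M-V/def2-TZVP, gives gas-phase reaction energies of -51.4 kcal/mol for the cyanomethyl member and -48.0 kcal/mol for the pentafluorophenyl member.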